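`N#CC[C:2](CC#N)=[S+:3][O-:7].FC(F)(F)C[C:4]#[CH:6]`

Two cyanomethyl groups sit on C2 and a trifluoroethyl group sits on C4 in the step drawn as `N#CC[C:2](CC#N)=[S+:3][O-:7].FC(F)(F)C[C:4]#[CH:6]>>N#CC[C:2]1(CC#N)[S:3][O:7][C:4](CC(F)(F)F)=[CH:6]1`. As drawn, from left to right, this step is a 1,3-dipolar cycloaddition of a sulfine (a thiocarbonyl oxide) to an alkyne.

The left side holds two molecules. In the sulfine, C2 is double-bonded to S3, which bears a formal positive charge and is bonded to O7, which bears a formal negative charge. Each of the two substituents on C2 is a methylene carbon that carries a cyano group. The second molecule is a terminal alkyne: C6 bears one hydrogen and is triple-bonded to C4, and a methylene carbon links C4 to a trifluoromethyl group. The right side holds one neutral molecule, built on a five-membered ring of three carbons, one sulfur and one oxygen. Two bonds form. C2-C6 is the new bond between the sulfine carbon and the hydrogen-bearing alkyne carbon, and O7-C4 is the new bond between the sulfine oxygen and the substituted alkyne carbon. C2-S3 drops to a single bond. C6-C4 is drawn as a double bond on the product side, where it is the one double bond of the ring. In the product, C2 has four single bonds, to S3, to C6 and to the two methylene carbons. C4 bears O7 and the trifluoroethyl group, and S3 and O7 carry zero formal charge.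

All energies are electronic energies in the gas phase; the geometries come from B3LYP-D3(BJ)/def2-SVP and stay the same at both levels; reaction energies are differences between the separate, relaxed molecules of the two sides. From B3LYP-D3(BJ)/def2-SVP to B3LYP-D3(BJ)/def2-TZVP this step's reaction energy goes from -66.9 kcal/mol to -48.8 kcal/mol; the shift is +18.1 kcal/mol. In this class, with 679 steps counted, the median shift is +19.0 kcal/mol and eight of ten fall between +17.7 kcal/mol and +20.7 kcal/mol; among those counted, this step lies inside that span. Given a further step of the class, the class's rule gives that step's reaction energy at B3LYP-D3(BJ)/def2-TZVP as the one at B3LYP-D3(BJ)/def2-SVP plus 19.0 kcal/mol, give or take 1.7 kcal/mol (how far that span reaches from its median); the margin is on the shift between the two levels alone, not on how accurate either level is. Worked on this step, -66.9 kcal/mol plus 19.0 kcal/mol makes -47.9 kcal/mol, where B3LYP-D3(BJ)/def2-TZVP gives -48.8 kcal/mol, a gap of 0.9 kcal/mol, inside the margin.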